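`CCC(=O)C[CH2:8][c:6]1[n:3][o:7][c:2](=O)[o:1]1`

What sits at the reacting atoms here? On the ring carbon C6 you find the methylene carbon C8, the end of a chain that holds a ketone, and on the ring carbon C2 you find a carbonyl oxygen. The step as drawn runs `CCC(=O)C[CH2:8][c:6]1[n:3][o:7][c:2](=O)[o:1]1>>CCC(=O)C[CH2:8][N:3]=[C:6]=[O:1].O=[C:2]=[O:7]`. As drawn, from left to right, this step is a loss of carbon dioxide from a dioxazolone to an isocyanate (the Lossen type).

What is the reactant, then? It carries a five-membered ring. Walk round it and you meet C6, N3, O7, C2 and O1, and O1 is bonded back to C6. The ring holds one nitrogen and two oxygens, and N3 and O7 are joined directly. Outside the ring, the chain runs from C8 through a second methylene group to the ketone carbonyl, which bears an ethyl group. No bond of the ketone stands among the changes.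

Which bonds have to change? Three bonds break: C8-C6, N3-O7 and C2-O1. One new bond forms, C8-N3, and it gives C8 a nitrogen as its partner in place of C6. What becomes of the ring? With N3-O7 and C2-O1 broken, it is cut at two places and divides into two molecules. One fragment holds N3, C6 and O1: C6-O1 rises to a double bond, C6 now bears double bonds to both N3 and O1, and N3 bears the chain through C8. That is the isocyanate `CCC(=O)CCN=C=O`. The other fragment holds C2, O7 and the carbonyl oxygen: O7-C2 rises to a double bond, and C2 now bears two double bonds to oxygen. That is the carbon dioxide `O=C=O`.

Counted from the reactant at its lowest located minimum; in this class one molecule passes through the saddle point; all at B3LYP-D3(BJ)/def2-SVP in the gas phase, the geometries and harmonic frequencies too. The energy that vibrations keep at absolute zero, the zero-point energy, differs between starting point and saddle point: that difference is added. 39.9 kcal/mol in electronic energy, 36.5 kcal/mol with zero-point energy: a correction of -3.4 kcal/mol. Over 233 counted reactions of the class: a median of -3.2 kcal/mol, -3.3 kcal/mol to -3.0 kcal/mol for four in five. For a further reaction of the class: its electronic barrier less 3.2 kcal/mol, margin 0.2 kcal/mol: enough in at least four of five counted reactions. What the median correction gives here, 36.7 kcal/mol, misses the computed 36.5 kcal/mol by 0.2 kcal/mol: inside the margin.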